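Take the bonds to be made and broken in `Fc1c(F)c(F)c(C[C:7]#[CH:5])c(F)c1F.C[BH:2]C>>C[B:2](C)/[CH:5]=[CH:7]/Cc1c(F)c(F)c(F)c(F)c1F`: C5-B2 and C7-H2 form, and B2-H2 breaks. C5-C7 is drawn triple on the left and double on the right. As drawn, from left to right, this step is a hydroboration of an alkyne by a free monomeric borane, boron and hydrogen adding to one side over four centres. Partner A is `[CH:5]#[C:7]Cc1c(F)c(F)c(F)c(F)c1F`, which bears C5 and C7, and partner B is `C[BH:2]C`, which bears B2 and H2.

What sits on the reacting atoms? C5 carries a hydrogen, and C7 carries a methylene group joined to a ring with five fluorine atoms. B2 carries two methyl groups besides H2. So you have three questions to put to this step. Which of the two new bonds has come further at the transition state? Which partner gives up electrons? And how high is the climb?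

Start with the geometry. In the optimised structure you find C5-B2 at 1.77 Å and C7-H2 at 1.86 Å and B2-H2 at 1.25 Å at the transition state. Is that a saddle point? Yes, it has a single imaginary frequency of 323i cm-1. And what moves in that mode? Of the stretching of the three forming and breaking bonds in the imaginary mode, C7-H2 makes up 85%.

Now to your question about the new bonds. Bond orders are Wiberg bond orders in the IAO basis and charges are IAO charges, at B3LYP-D3(BJ)/def2-SVP. Take the bond to boron: C5-B2 has covered 50% of the way to its product bond order at the transition state. Take the new bond to hydrogen: C7-H2 has covered 12% of the way to its product bond order. For the bond that breaks, B2-H2 has covered 21% of the way to its product bond order. As for the sequence, along the path C5-B2 changes before C7-H2. Where does the saddle point lie between the two ends? The three forming and breaking bonds have made 28% of their change in bond order on average at the transition state, and the saddle point is early.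

Next, the electrons. Follow the charge between the partners: partner A has given up 0.24 e of charge at the transition state, and partner B has taken up 0.24 e of charge at the transition state. Look at the boron atom itself: the calculation has 0.21 e on B2 at the reactant end of the path and 0.03 e on B2 at the transition state. What do the frontier orbitals say? The gap from the HOMO of partner B to the LUMO of partner A at B3LYP-D3(BJ)/def2-SVP, 7.2 eV, is larger than the gap from the HOMO of partner A to the LUMO of partner B at B3LYP-D3(BJ)/def2-SVP, 6.6 eV.

Now you need energies. The setting, unless another is named: free energy (harmonic, 1 atm), ωB97M-V/def2-TZVP//B3LYP-D3(BJ)/def2-SVP, the gas phase, with a barrier measured from the complex of the two partners. Bending comes at a price, so what does each partner pay? The electronic distortion energy of partner A at B3LYP-D3(BJ)/def2-SVP in the gas phase, 7.1 kcal/mol, is smaller than that of partner B, 19.9 kcal/mol. Once bent, the two meet with an electronic interaction energy of -27.6 kcal/mol between the two distorted partners at the transition state at B3LYP-D3(BJ)/def2-SVP in the gas phase. So how high is the climb? The calculation gives a barrier of 8.3 kcal/mol in free energy (harmonic, 1 atm) above the complex of the two partners at ωB97M-V/def2-TZVP//B3LYP-D3(BJ)/def2-SVP in the gas phase. And where does the step end? The path closes with a reaction energy of -45.0 kcal/mol in free energy (harmonic, 1 atm) between the minima at the two ends of the path at ωB97M-V/def2-TZVP//B3LYP-D3(BJ)/def2-SVP in the gas phase.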